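`COC(=O)[N:7]=[N+:5]=[N-:8].FC(F)(F)OC[C:1]#[CH:9]>>COC(=O)[n:7]1[n:5][n:8][c:1](COC(F)(F)F)[cH:9]1`

`COC(=O)[N:7]=[N+:5]=[N-:8].COCC[C:1]#[CH:9]>>COCC[c:1]1[n:8][n:5][n:7](C(=O)OC)[cH:9]1`

The two reactions drawn here belong to one class: read from left to right, each is a 1,3-dipolar cycloaddition of an azide to an alkyne.

What stays the same in the trifluoromethoxy member and the methoxymethyl member is the azide and the triple bond of the alkyne. The azide is a chain of three nitrogens, N7, N5 and N8, with N5 formally positive and N8 formally negative. N7 carries a methoxycarbonyl group, joined through its carbonyl carbon. In each alkyne, the terminal carbon C9 bears one hydrogen and is triply bonded to the internal carbon C1. In both reactions two bonds form, N7-C9 and N8-C1, and no bond breaks as drawn. N5 stays bonded to N7 and N8, and C1 stays bonded to C9.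

The one group that is changed stands on the methylene carbon attached to C1. In the trifluoromethoxy member, this methylene carries a trifluoromethoxy group, bound through its oxygen. In the methoxymethyl member, it carries a methoxymethyl group, bound through its carbon. The changed group thus stands not on a reacting atom but on an atom next to one: the methylene carbon lies between it and C1.

Each product has a five-membered ring made up of N7, N5, N8, C1 and C9. The methoxycarbonyl group stands on N7, the hydrogen on C9, and the methylene with its changed group on C1.

Each structure is the one optimised at B3LYP-D3(BJ)/def2-SVP, whatever the level of its energy; two barriers that lie 1.0 kcal/mol or less apart count as too close to call; every barrier below is an electronic energy in the gas phase; the two barriers have the same kind of zero: the separated molecules.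

The trifluoromethoxy member comes to a barrier of 21.7 kcal/mol at M06-2X/def2-TZVP, the methoxymethyl member to one of 26.2 kcal/mol; between the two lies a gap of 4.5 kcal/mol, the trifluoromethoxy member being the lower.

The trifluoromethoxy member's barrier stands at 19.0 kcal/mol and the methoxymethyl member's at 23.7 kcal/mol at ωB97M-V/def2-TZVP; the gap is 4.7 kcal/mol, and the lower barrier is the trifluoromethoxy member's.

Going from M06-2X/def2-TZVP to ωB97M-V/def2-TZVP, the barrier of the trifluoromethoxy member moves by -2.7 kcal/mol, that of the methoxymethyl member by -2.5 kcal/mol; taken as the methoxymethyl member's barrier less the trifluoromethoxy member's, the gap is +4.5 kcal/mol at M06-2X/def2-TZVP and +4.7 kcal/mol at ωB97M-V/def2-TZVP, a move of 0.2 kcal/mol.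

Taking the counted pairs of the class together, 697 pairs of 504 reactions, the sizes of the moves have these medians: 2.6 kcal/mol for a barrier, 0.1 kcal/mol for a gap; for eight of ten gaps the move is 0.3 kcal/mol or less; of the 364 pairs whose gap is called at M06-2X/def2-TZVP, the order at ωB97M-V/def2-TZVP is the same in 344, the reverse in none and too close to call in 20; the class's count takes in this pair too.

With a further pair of the class in view, the gap at ωB97M-V/def2-TZVP is usually found within 0.3 kcal/mol of the gap at M06-2X/def2-TZVP; against a gap's 0.1 kcal/mol, a barrier's own median move is 2.6 kcal/mol: twice as much or more; these numbers leave aside how near either level comes to the truth.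

This pair's gap moves by 0.2 kcal/mol, within the allowance of 0.3 kcal/mol; and the order stands: the lower barrier is the trifluoromethoxy member's at M06-2X/def2-TZVP and at ωB97M-V/def2-TZVP.

How often such an estimate holds was counted on some computed cases of the class; for further cases it may hold less often.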